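The question is what "the barrier" of this step amounts to, and how many numbers can stand under that word for one saddle point.

The bonds to be made in `CC(C)/[CH:5]=[S+:1]/[O-:3].CO[C:9](C)=[CH2:4]>>CO[C@@:9]1(C)[C@H:5](C(C)C)[S:1][O:3][CH2:4]1` are C5-C9 and O3-C4. C5-S1 drops to a single bond, and C9-C4 drops to a single bond as well. C5 carries the isopropyl group, and O3 sits on S1. C9 carries a methoxy group and a methyl group and is bonded to the methylene end C4. In the product, C5, S1, O3, C4 and C9 make up a ring of five atoms.

The step drawn here, read from left to right, is a 1,3-dipolar cycloaddition of a sulfine (a thiocarbonyl oxide) to an alkene. This sulfine has two forms, and this step starts from the one with the larger group on carbon across from the oxygen; its barrier and reaction energy count from that form alone.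

At the transition state the reacting atoms form a ring of five atoms, and its shape is endo, with the methyl group on the alkene as the reference. How high does this saddle point stand above the two molecules? Does the answer stay the same when the kind of energy changes? And where does the step end?

To put a figure on the height, the convention comes in: the level is ωB97M-V/def2-TZVP//B3LYP-D3(BJ)/def2-SVP in the gas phase, the energies are given in electronic energy and a barrier is counted from the separated molecules, unless something else is named. The step then has a barrier that comes to 29.9 kcal/mol above the separated molecules, in electronic energy at ωB97M-V/def2-TZVP//B3LYP-D3(BJ)/def2-SVP in the gas phase.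

The series of kinds of energy begins from that bare electronic value. Zero-point energy is the vibrational energy that a molecule retains even at the absolute zero of temperature. With that term included, the calculation finds a barrier that comes to 31.3 kcal/mol above the separated molecules, in electronic energy with zero-point energy at ωB97M-V/def2-TZVP//B3LYP-D3(BJ)/def2-SVP in the gas phase. At B3LYP-D3(BJ)/def2-SVP in the gas phase, electronic energy with zero-point energy in place of electronic energy raises the barrier, counted from the separated molecules, by 1.4 kcal/mol.

Enthalpy comes next, with a barrier that comes to 30.6 kcal/mol above the separated molecules, in enthalpy at ωB97M-V/def2-TZVP//B3LYP-D3(BJ)/def2-SVP in the gas phase. At B3LYP-D3(BJ)/def2-SVP in the gas phase, enthalpy in place of electronic energy moves the barrier, counted from the separated molecules, by 0.7 kcal/mol: the two values count as about the same.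

The step in free energy shows a barrier that comes to 44.4 kcal/mol above the separated molecules, in free energy (harmonic, 1 atm) at ωB97M-V/def2-TZVP//B3LYP-D3(BJ)/def2-SVP in the gas phase. At B3LYP-D3(BJ)/def2-SVP in the gas phase, free energy (harmonic, 1 atm) in place of electronic energy raises the barrier, counted from the separated molecules, by 14.5 kcal/mol.

With the treatment of the low modes changed, the saddle point has a barrier that comes to 45.1 kcal/mol above the separated molecules, in free energy (low modes after Grimme, 1 atm) at ωB97M-V/def2-TZVP//B3LYP-D3(BJ)/def2-SVP in the gas phase.

The standard state is the remaining term, and the harmonic treatment then has a barrier that comes to 42.5 kcal/mol above the separated molecules, in free energy (harmonic, 1 M) at ωB97M-V/def2-TZVP//B3LYP-D3(BJ)/def2-SVP in the gas phase. The treatment of the low modes has a barrier that comes to 43.2 kcal/mol above the separated molecules, in free energy (low modes after Grimme, 1 M) at ωB97M-V/def2-TZVP//B3LYP-D3(BJ)/def2-SVP in the gas phase.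

Where does the path lead? The step has a reaction energy of -20.5 kcal/mol between the minima at the two ends of the path, in electronic energy at ωB97M-V/def2-TZVP//B3LYP-D3(BJ)/def2-SVP in the gas phase. The path also has a reaction energy of -26.2 kcal/mol between the minima at the two ends of the path, in electronic energy at B3LYP-D3(BJ)/def2-SVP in the gas phase.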